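The bonds to settle in `N#CC[C:2]#[N+:5][CH-:4]/[CH:10]=[CH:1]\[CH3:9]>>N#CC/[CH:2]=[N:5]/[CH:4]=[CH:10]\[CH:1]=[CH2:9]` are H9-C9, which has to break, and H9-C2, which has to form. The step drawn here, read from left to right, is a [1,6] shift of hydrogen from a methyl group, cis to the dipole on the far carbon of the vinyl group, to the nitrile carbon of a C-vinyl nitrile ylide, giving a 2-azatriene.

Walk along the chain with me. C9 is the methyl carbon, and C1 and C10 carry the drawn double bond. C4 is the carbon with the formal negative charge, N5 is the nitrogen with the formal positive charge, and C2 is the carbon triply bonded to N5. A methylene group links C2 to the cyano group. Now look at the product: C9-C1 rises to a double bond, C10-C4 rises to a double bond, C1-C10 drops to a single bond, and C2-N5 drops to a double bond. So H9 travels from one end of the chain to the other while the chain rearranges its bonds in the same step.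

What do you need to ask? How far apart are C9 and C2 from H9 at the saddle point, how far has each bond come, and how high is the climb?

You start from H9-C9 measuring 1.10 Å at the reactant end of the path, and you finish with H9-C2 measuring 1.11 Å at the product end of the path. Between these two ends stands the saddle point, with lengths of 1.42 Å for H9-C2 and 1.31 Å for H9-C9 at the transition state. For the next question, note that by bond order is meant the Wiberg bond order in the IAO basis, by charge the IAO charge, at B3LYP-D3(BJ)/def2-SVP. How far has each bond come? H9-C2 stands at 44% of its change in bond order at the transition state, and H9-C9 stands at 45% of its change in bond order. H9-C9 and H9-C2 are about equally far along at the transition state. This is a central transition state.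

And the carbon chain? The saddle point has a bond order of 1.27 for C9-C1 at the transition state, a bond order of 1.30 for C10-C4 and a bond order of 1.56 for C1-C10. Next to the nitrogen, the calculation has a bond order of 1.43 for C4-N5.

Does H9 cross with a charge of its own? The computed values are 0.14 e on H9 at the reactant end of the path and 0.13 e on H9 at the transition state.

What does the whole path look like? The path has a single stage.

How high is the pass? Energies are given in electronic energy at ωB97M-V/def2-TZVP//B3LYP-D3(BJ)/def2-SVP in the gas phase and a barrier is counted from the reactant at its lowest located minimum, unless something else is named. The climb comes out as a barrier of 17.0 kcal/mol at ωB97M-V/def2-TZVP//B3LYP-D3(BJ)/def2-SVP in the gas phase, in electronic energy, above the reactant at its lowest located minimum. And where does the step end? It ends at a -27.0 kcal/mol reaction energy at ωB97M-V/def2-TZVP//B3LYP-D3(BJ)/def2-SVP in the gas phase, in electronic energy, between the reactant and the product, each at its lowest located minimum.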